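`N#CC[N:6]=[N+:4]=[N-:1].COC[CH:7]=[CH2:9]`

The bonds of this case change within a ring of five atoms at the transition state: N1, N4 and N6 of the azide, and C7 and C9 of the alkene. The azide is `N#CC[N:6]=[N+:4]=[N-:1]`, in which N6 carries the cyanomethyl group, N4 is the central nitrogen with the formal positive charge, and N1 is the terminal nitrogen with the formal negative charge. The alkene is `COC[CH:7]=[CH2:9]`, an allyl methyl ether in which C7 bears the methoxymethyl group and C9 is the unsubstituted methylene end. The product is `COC[C@@H:7]1[N:1]=[N:4][N:6](CC#N)[CH2:9]1`.

Reading the drawn structures against each other gives the list of changes. N6-C9 forms, which joins the substituted nitrogen to the methylene end. N1-C7 forms, which joins the terminal nitrogen to the substituted carbon and makes C7 a stereocentre. C9-C7 drops to a single bond, and N6-N4 drops to a single bond. N1 and N4 are drawn with a double bond between them on both sides of the equation, and nothing is read from the drawing for that pair. The product ring holds three nitrogens and two carbons, with the cyanomethyl group on N6 and the methoxymethyl group on C7.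

The drawings leave several matters open. How many stages does the path have? Where on it does the transition state lie? How high is the barrier? And how far apart do the atoms of the two new bonds stand near each end of the stretch in which the bonds change?

Two conventions are needed before any of this can be taken up. As to the energies, barriers are counted from the complex of the two partners; unless something else is named they are given in electronic energy, in the gas phase, at B3LYP-D3(BJ)/def2-SVP. As to the measure of bonding, the bond orders are of Wiberg's kind, in the IAO basis.

The path is followed from the reactant end, and the things to look at there are the two distances between the partners. In the calculation, at 4% of the stretch of the path in which the bonds change the electronic energy at B3LYP-D3(BJ)/def2-SVP in the gas phase is 9.3 kcal/mol above the complex of the two partners, with N6-C9 at 2.54 Å (bond order 0.07), N1-C7 at 2.57 Å (0.06).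

On the number of stages, the path has a single stage. The next thing to look for is the top of the energy profile. The computed path shows that the transition state comes at 42% of the stretch of the path in which the bonds change, and judged by how far the bond changes have come, the transition state is early. The climb to this point comes out as a barrier of 16.6 kcal/mol in electronic energy above the complex of the two partners at B3LYP-D3(BJ)/def2-SVP in the gas phase. A single-point energy on the same geometries yields a barrier of 21.1 kcal/mol in electronic energy above the complex of the two partners at ωB97M-V/def2-TZVP//B3LYP-D3(BJ)/def2-SVP in the gas phase.

How does each of the two new bonds progress along the stretch? For the bond at the methylene end, N6-C9 reaches half of its change at 56% of the stretch of the path in which the bonds change; for the bond at the substituted carbon, N1-C7 reaches half of its change at 54% of that stretch.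

What remains is the product end of the stretch, where the same two distances and the energy are again the quantities to inspect. For that region the optimised path has the following: at 98% of the stretch of the path in which the bonds change the electronic energy at B3LYP-D3(BJ)/def2-SVP in the gas phase is 17.4 kcal/mol below the complex of the two partners, with N6-C9 at 1.58 Å (bond order 0.91), N1-C7 at 1.60 Å (0.92).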